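The forecaster had the two drawn structures, the list of bonds that change, and the method; it had no energy, no distance and no bond order from the calculation. What anyone can read off the drawing is this. In the reactant `C/[C:7](=[N:3]\O)[C:2](C)(C)[C:8]#N` the cyano carbon C8 sits on C2, a carbon that also carries two methyl groups. C2 is bonded to C7, and C7 is double bonded to N3, the nitrogen that bears the hydroxyl group. In the product `C[C:7]([N:3](O)[C:8]#N)=[C:2](C)C` the cyano group stands on N3. So N3-C8 forms and C2-C8 breaks. In the drawing C2-C7 rises to a double bond, while C7-N3 drops to a single bond. The reacting atoms C2, C7, N3 and C8 close a ring of four atoms at the transition state.

The forecaster pictured the cyano group swinging across C7 from one neighbour to the other. It reasoned that the cyano carbon could carry the bridging electron pair, and it reasoned that this would make the group a good one to migrate. The forecaster thought that the methyl groups on C2 and C7 would steady the carbon skeleton during the shift. Against that, the forecaster argued that the nitrogen would have to give up its double bond and that the hydroxyl group would be of no help. A thermal shift of this kind over a neutral molecule should be costly, in the forecaster's view. The barrier was therefore expected to lie below the cost of simply cutting a bond, yet out of reach near room temperature. For the geometry, the forecaster pictured C8 bridging almost evenly between its old and its new partner. Both partial bonds should then be stretched well beyond ordinary bond lengths, and the one to nitrogen was expected to be the shorter, since the forecaster reasoned that bonds to nitrogen run shorter than bonds to carbon. With the two partial bonds in balance and the double bond only partly moved, the forecaster judged that the transition state would be central.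

Now to the calculation, starting with the geometry of the migrating group. In the optimised saddle point the new bond shows an N3-C8 distance of 1.46 Å at the transition state, and for comparison the finished product has an N3-C8 distance of 1.33 Å at the product end of the path. On that distance, the blind forecast of 2.05 Å for N3-C8 at the transition state came out 0.59 Å too long. The old bond starts from a C2-C8 distance of 1.48 Å at the reactant end of the path and the saddle point has a C2-C8 distance of 1.96 Å at the transition state. The forecast of 2.15 Å for C2-C8 came out 0.19 Å too long.

The next question is how high the saddle point lies. A word on conventions is needed here: what follows is electronic energy at ωB97M-V/def2-TZVP on geometries from B3LYP-D3(BJ)/def2-SVP in the gas phase wherever nothing else is named, with each barrier counted from the minimum at the reactant end of the path. The shift of the cyano group comes out with a barrier of 73.5 kcal/mol in electronic energy above the minimum at the reactant end of the path at ωB97M-V/def2-TZVP//B3LYP-D3(BJ)/def2-SVP in the gas phase. For this climb, the blind forecast of 52.0 kcal/mol for the barrier in electronic energy above the minimum at the reactant end of the path at ωB97M-V/def2-TZVP//B3LYP-D3(BJ)/def2-SVP in the gas phase came out 21.5 kcal/mol too low. The product side is given by a reaction energy of 25.2 kcal/mol in electronic energy between the minima at the two ends of the path at ωB97M-V/def2-TZVP//B3LYP-D3(BJ)/def2-SVP in the gas phase. As to the course of the path, the path runs in one stage.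

What remains is where on that path the saddle point sits, and for that the bond orders are the thing to look at; the bond orders are of Wiberg's kind, in the IAO basis and the charges are IAO charges, at B3LYP-D3(BJ)/def2-SVP. The two bonds to the cyano carbon show a bond order of 0.91 for N3-C8 at the transition state and a bond order of 0.44 for C2-C8. In the skeleton the calculation has a bond order of 1.19 for C2-C7 and a bond order of 1.42 for C7-N3. Counted as progress, N3-C8 stands at 76% of its change in bond order, and C2-C8 stands at 57% of its change in bond order. On average the two forming and breaking bonds stand at 67% of their change in bond order. On the place of the transition state along the path, the blind forecast that the transition state would be central does not hold: the saddle point is late.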